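`c1ccc(Cc2cc[c:3]([N:9]=[N+:4]=[N-:5])[n:7]c2)cc1`

The azide group sits on C3 of a pyridine ring, and the ring nitrogen N7 stands directly next to C3. The reactant, `c1ccc(Cc2cc[c:3]([N:9]=[N+:4]=[N-:5])[n:7]c2)cc1`, therefore carries its two reacting ends close together in the drawing: N7 in the ring and N5 at the outer end of the azide chain. That chain runs from C3 through N9 and N4 to N5. As drawn, N4 carries a formal positive charge, N5 a formal negative charge, and N7 no charge. The six-membered ring holds five carbons and N7. N7 has two ring neighbours: C3 and a ring carbon bearing one hydrogen. That carbon is joined to the ring carbon with the benzyl group, a methylene link to an unsubstituted phenyl ring. On the other side, two ring carbons, each bearing one hydrogen, connect C3 to the same benzyl-bearing carbon. The benzyl group thus stands on neither reacting atom: one ring carbon separates it from N7, and two separate it from C3. The reaction joins the two ends of the molecule. The new bond N7-N5 forms, and C3-N9 gains double-bond character in the same step. Every atom of the azide chain stays attached, and the drawn product carries no formal charges. The product, `c1ccc(Cc2cc[c:3]3[n:9][n:4][n:5][n:7]3c2)cc1`, has a new five-membered ring made of C3, N9, N4, N5 and N7, with four nitrogens and one carbon. This ring is fused to the six-membered ring, and the two rings share the atoms C3 and N7. N7 now has three ring neighbours. The benzyl group stays on the same carbon of the six-membered ring, one ring carbon away from N7, and its methylene link and phenyl ring appear in the product as they stand in the reactant. This reaction's class has a card, which rests on 53 reactions of our own computing; each is, as drawn, an azide-tetrazole ring closure, and has a path that joins its two ends; all of them start from a 2-azidopyridine with a group at position 5. The level is ωB97M-V/def2-TZVP//B3LYP-D3(BJ)/def2-SVP in the gas phase, the energies are electronic, and a barrier counts from the minimum at the reactant end of the path. The card's barriers have a median of 20.2 kcal/mol; eight of ten lie between 19.9 kcal/mol and 20.5 kcal/mol. The card's test on itself: each member is left out in turn and given the median of the others; the mean absolute error is 0.2 kcal/mol, and 100% of the estimates lie within two kcal/mol. This reaction's own estimate, made without it, is 20.2 kcal/mol. Its calculated barrier is 19.9 kcal/mol. Among the card's barriers this one lies at the lower edge of the span that holds eight of ten. At 0.3 kcal/mol too high, the estimate's miss is about as large as the card's mean error of 0.2 kcal/mol. At the saddle point, N7-N5 measures 1.97 Å to 1.98 Å in eight of ten of the card's reactions, 1.98 Å by the card's estimate and 1.98 Å in the calculation. Judged by how far the bond changes have come, the transition state is early.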